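The bonds to make and break come before anything else, and I read them off the drawing: `c1c(c(ccc1)[C:7](=[CH2:4])n1cncn1)OC[C@@H](CNC(C)C)O.F[C:3](F)F>>CC(NC[C@H](COc1ccccc1[C:7]([CH2:4][C:3](F)(F)F)n1cncn1)O)C`. C4-C3 forms. No drawn bond breaks. C4-C7 drops to a single bond. The drawing shows an attack of a carbon radical at the methylene carbon of a vinyl arene.

Now the neighbours. C4 is the methylene carbon and carries two hydrogens. C7 carries the benzene ring and a triazole ring, bound through nitrogen. C3 carries three fluorines and the unpaired electron. In the product, C4 bears C3 and C7 bears the unpaired electron. The benzene ring also carries an ether chain on the carbon next to the one bound to C7. That chain holds a hydroxyl group and a secondary amine with an isopropyl group.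

I have three questions. How far apart are C4 and C3 at the saddle? How much has C4-C7 stretched there? How high does the barrier lie?

Distances come first. The calculation finds C4-C3 at 2.48 Å at the transition state, beside C4-C7 of length 1.34 Å at the saddle point. I set a C4-C7 distance of 1.33 Å in the path's first minimum next to that, and a C4-C7 distance of 1.49 Å at the path's end. I write down a C4-C3 distance of 1.52 Å at the path's end too.

Now I turn to the energies. For these, barriers count from the complex of both partners, as gas-phase electronic energy. Energies and coordinates were produced by OrbMol v2 (a neural network potential). How high is the climb? The computation gives a barrier of 2.3 kcal/mol. And where does the step finish? I arrive at a -41.0 kcal/mol reaction energy between the two end minima. One arrangement and conformer of the partners was followed, and a lower one is not ruled out. The potential stands in for ωB97M-V/def2-TZVPD.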